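`CC/[C:4](C(=[OH+])[CH:5]=[CH2:8])=[CH:7]\Cl`

Note to self: the bonds to track are C8-C7, C8-C5 and C4-C7, all in this reaction: `CC/[C:4](C(=[OH+])[CH:5]=[CH2:8])=[CH:7]\Cl>>CC[C:4]1=C(O)[CH+:5][CH2:8][C@H:7]1Cl`. As drawn, from left to right, this step is a Nazarov cyclisation.

The reactant is an open chain with a single positive charge, and that charge is drawn on oxygen. This oxygen bears a hydrogen and is doubly bonded to a central carbon that carries no label. Two arms leave the central carbon. In one arm, C5 bears one hydrogen and is doubly bonded to C8, a methylene end. In the other, C4 bears an ethyl group and is doubly bonded to C7, and C7 bears one hydrogen and a chlorine atom. The C4-C7 double bond is drawn with a defined geometry. Read along the chain, the carbons run C8, C5, the central carbon, C4, C7, so the two ends are C8 with its two hydrogens and C7 with its chlorine.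

One bond forms: C8-C7, joining those two ends. C8-C5 drops to a single bond. C4-C7 drops to a single bond. No bond is drawn as breaking, and every chain atom stays attached to its neighbours.

The product has a new five-membered carbon ring, closed by C8-C7. The central carbon now bears a hydroxyl group and a double bond to C4, which still carries the ethyl group. C5 bears one hydrogen and the positive charge, C8 is a ring methylene, and C7 bears hydrogen and chlorine and is drawn as a stereocentre.

Both barriers count from the reactant at its lowest located minimum, at B3LYP-D3(BJ)/def2-SVP in the gas phase, with geometries and harmonic frequencies of that level; in this class one molecule passes through the saddle point. Vibrations keep half a quantum each even at absolute zero: the zero-point energy; its change on the way to the saddle point goes into the barrier. A correction of -0.9 kcal/mol leads from 18.6 kcal/mol in electronic energy to 17.7 kcal/mol with zero-point energy. Over 133 counted reactions of the class: a median of -0.8 kcal/mol, -1.0 kcal/mol to -0.5 kcal/mol for four in five. For a further reaction of the class: its electronic barrier less 0.8 kcal/mol, margin 0.3 kcal/mol: enough in at least four of five counted reactions. For this reaction the median correction gives 17.8 kcal/mol, the computed barrier 17.7 kcal/mol: a gap of 0.1 kcal/mol, inside the margin.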